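`CC(C)[N+:3]([BH-:8](C)C)=[CH2:1]`

One change only: the group on N3 is isopropyl in `[CH2:1]=[N+:3]([BH-:8](C)C)C(C)C` and 3-chlorophenyl in `[CH2:1]=[N+:3]([BH-:8](C)C)c1cccc(Cl)c1`. Everything else is shared: the methylene end C1 double-bonded to N3, and B8 with its two methyl groups and H8, bonded to N3 too. Drawn for the isopropyl member, the step is `CC(C)[N+:3]([BH-:8](C)C)=[CH2:1]>>CC(C)[N:3]([B:8](C)C)[CH3:1]`, and for the 3-chlorophenyl member it is `C[BH-:8](C)[N+:3](c1cccc(Cl)c1)=[CH2:1]>>C[B:8](C)[N:3](c1cccc(Cl)c1)[CH3:1]`.

H8 moves from B8 to C1: B8-H8 breaks, H8-C1 forms, and C1-N3 drops to a single bond. The formal plus on N3 and the formal minus on B8 are gone in the drawn product. The varied group sits on N3, which takes part in neither B8-H8 nor H8-C1 but is the direct neighbour of both C1 and B8. The chlorine of the 3-chlorophenyl group stands on the ring, two bonds away from the ring carbon attached to N3.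

Open questions for me: how high is the barrier in each member? What does each transition state look like, and where on the path does it stand? Where does each step end?

Barriers now. Here the level is ωB97M-V/def2-TZVP//B3LYP-D3(BJ)/def2-SVP in the gas phase, energies are told in electronic energy and a barrier is measured from the reactant at its lowest located minimum, save where something else is named. For this pair, from the 3-chlorophenyl member to the isopropyl member the barrier in electronic energy above the reactant at its lowest located minimum at ωB97M-V/def2-TZVP//B3LYP-D3(BJ)/def2-SVP in the gas phase goes up by 3.5 kcal/mol, from 24.9 kcal/mol to 28.4 kcal/mol.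

Next, the saddle points. By bond order is meant the Wiberg bond order in the IAO basis, by charge the IAO charge, at B3LYP-D3(BJ)/def2-SVP. N3 flanks both bonds that change, B8-H8 on one side and H8-C1 on the other: how far has each come in the isopropyl member, and how far in the 3-chlorophenyl member? What charge sits on H8 and on C1, and how evenly do the two bonds move? The two members are about the same in the mean share of their change in bond order that the two forming and breaking bonds have made, the charge on H8, the charge on C1 and the synchronicity, all at the transition state. As for the place on the path, the transition state is early in both members.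

B8 is the atom that parts with H8. On this atom, the calculation puts B8 with a charge of 0.08 e at the transition state of the isopropyl member, next to B8 with a charge of 0.10 e at the transition state of the 3-chlorophenyl member.

Then the end of the step, the products `CB(C)N(C)C(C)C` and `CB(C)N(C)c1cccc(Cl)c1`. The reaction energy in electronic energy between the reactant and the product, each at its lowest located minimum at ωB97M-V/def2-TZVP//B3LYP-D3(BJ)/def2-SVP in the gas phase for the isopropyl member, -33.8 kcal/mol, is higher than that for the 3-chlorophenyl member, -38.5 kcal/mol.

Last, the two barriers once more: the barrier in electronic energy above the reactant at its lowest located minimum at B3LYP-D3(BJ)/def2-SVP in the gas phase for the isopropyl member, 29.2 kcal/mol, is higher than that for the 3-chlorophenyl member, 24.6 kcal/mol.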